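`CC[C:3]1=[CH:7][C@@H:4](C)[C:2](=[O:9])[CH2:6]1`

Which bonds change in the step below, and how does the step stand among the others of its class?

On the ring of the reactant, an ethyl group sits on C3, a methyl group and one hydrogen sit on the stereocentre C4, and the carbonyl carbon C2, bearing O9, lies between C4 and the methylene carbon C6. The step as drawn is `CC[C:3]1=[CH:7][C@@H:4](C)[C:2](=[O:9])[CH2:6]1>>CC[C:3](/[CH:7]=[CH:4]\C)=[CH2:6].[C-:2]#[O+:9]`. As drawn, from left to right, this step is a cheletropic loss of carbon monoxide from a cyclic ketone to a diene.

The reactant is a five-membered ring of C2, C4, C7, C3 and C6, whose one carbon-carbon double bond is C7-C3. On the product side stand the open-chain diene `[CH2:6]=[C:3](/[CH:7]=[CH:4]\C)CC` and carbon monoxide `[C-:2]#[O+:9]`, made of C2 and O9. Two bonds break, C4-C2 and C6-C2. C7-C3 drops to a single bond. C4-C7 rises to a double bond, drawn cis, and C3-C6 rises to a double bond. C2-O9, double in the ketone, is drawn triple in carbon monoxide, with a formal negative charge on C2 and a formal positive charge on O9.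

The geometries come from B3LYP-D3(BJ)/def2-SVP and stay the same at both levels; by reaction energy is meant the difference between the separate, relaxed molecules of the two sides; the energies are electronic, in the gas phase. This step's reaction energy is 32.2 kcal/mol at B3LYP-D3(BJ)/def2-SVP and 25.6 kcal/mol at B3LYP-D3(BJ)/def2-TZVP, a shift of -6.6 kcal/mol. For this class (454 counted steps), the shift has a median of -6.3 kcal/mol, eight of ten from -6.9 kcal/mol to -5.6 kcal/mol; this step, one of those counted, lies inside that span. For a further step in this class, the reaction energy at B3LYP-D3(BJ)/def2-TZVP is estimated as the one at B3LYP-D3(BJ)/def2-SVP less 6.3 kcal/mol, allowing 0.7 kcal/mol, as far as that span reaches from the median; such a margin covers the move from one level to the other and says nothing of the error left at the second. This step by the rule: 32.2 kcal/mol less 6.3 kcal/mol comes to 25.9 kcal/mol, against 25.6 kcal/mol at B3LYP-D3(BJ)/def2-TZVP, a gap of 0.3 kcal/mol, inside the margin.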